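Which bonds change in the step `COC(=O)[C:1](C#N)=[N+:2]=[N-:5].CN(C)C(=O)[C:4]#[N:6]>>COC(=O)[C@:1]1(C#N)[N:2]=[N:5][N:6]=[C:4]1C(=O)N(C)C`, how high is its barrier, and what is to be allowed for on a next step of its class?

In `COC(=O)[C:1](C#N)=[N+:2]=[N-:5]` the reacting carbon C1 bears a methyl ester group and a cyano group. C1 is doubly bonded to N2, which carries a formal positive charge, and N2 is doubly bonded to the terminal nitrogen N5, which carries a formal negative charge. In `CN(C)C(=O)[C:4]#[N:6]` the reacting carbon C4 bears a dimethylamide group, attached through its carbonyl carbon, and is triply bonded to the terminal nitrogen N6. Neither C1 nor C4 carries a hydrogen.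

As drawn, from left to right, this step is a 1,3-dipolar cycloaddition of a diazo compound to a nitrile.

The molecules join at their ends: the three-atom chain C1, N2, N5 meets the two-atom unit C4, N6. Two bonds form, C1-C4 and N5-N6. The new C1-C4 bond links the carbon with the ester and cyano groups to the carbon with the dimethylamide group, and the new N5-N6 bond links the two terminal nitrogens. C1-N2 drops to a single bond. C4-N6 drops to a double bond. N2-N5 is drawn as a double bond on both sides of the arrow. The cyano group on C1 stays intact, and the ester and dimethylamide groups stay as drawn.

The product holds a new five-membered ring of three nitrogens and two carbons, and the formal charges are gone. C1 now bears four different neighbours, the ester group, the cyano group, N2 and C4, and is drawn as a stereocentre.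

On geometries from B3LYP-D3(BJ)/def2-SVP throughout: electronic energies in the gas phase, with barriers from the separated molecules. Between B3LYP-D3(BJ)/def2-SVP and ωB97M-V/def2-TZVP this step's barrier moves by +4.7 kcal/mol: from 20.1 kcal/mol to 24.8 kcal/mol. That move has a median of +3.5 kcal/mol in its class (47 steps computed alike) and runs from +2.8 kcal/mol to +7.6 kcal/mol in eight of ten: this step lies inside that span. A next step of this class computed alike: its barrier at B3LYP-D3(BJ)/def2-SVP plus the class's median, give or take 4.1 kcal/mol, is what to expect at ωB97M-V/def2-TZVP: it held in eight of ten or more of these steps. For this step the sum is 23.6 kcal/mol and the barrier at ωB97M-V/def2-TZVP 24.8 kcal/mol: 1.2 kcal/mol apart, within the allowance; with nothing added the two barriers lie 4.7 kcal/mol apart; this step is one of the 47 steps counted.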